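Three bonds are at stake in `O=[C:6]([CH:8]=[N+:5]=[N-:9])[CH2:2]c1ccccn1>>[N:9]#[N:5].O=[C:6]=[CH:8][CH2:2]c1ccccn1`: C2-C8 forms, while C2-C6 and C8-N5 break. C2 is the methylene carbon; it carries the pyridine ring at the ring carbon next to the ring nitrogen, and it is bonded to the carbonyl carbon C6. C8 stands on the other side of C6 and bears the diazo group, with N5 bonded to C8 and N9 at the terminus. The methylene carbon has to shift from C6 to C8, and N5 and N9 leave as `N#N`. What remains is the ketene `O=[C:6]=[CH:8][CH2:2]c1ccccn1`, in which C6-C8 rises to a double bond. Does the path pass through an intermediate on the way there? Which of the three bonds has come furthest at the saddle point, and which motion carries the system across it?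

The path runs in one stage. The optimised saddle point has a single imaginary frequency of 311i cm-1 and C2-C8 at 2.23 Å and C2-C6 at 1.61 Å and C8-N5 at 2.14 Å at the transition state. For the breaking bonds, the path starts from C2-C6 at 1.54 Å at the reactant end of the path and C8-N5 at 1.31 Å, and the new bond settles at C2-C8 at 1.51 Å at the product end of the path. How far does each bond stand from its two ends? Here, by bond order is meant the Wiberg bond order in the IAO basis, by charge the IAO charge, at B3LYP-D3(BJ)/def2-SVP. C8-N5 has made 82% of its change in bond order at the transition state. For the two carbon-carbon bonds at C2, C2-C8 has made 17% of its change in bond order and C2-C6 has made 19% of its change in bond order. As for the sequence, along the path C8-N5 changes before C2-C8, and along the path C8-N5 changes before C2-C6. Between reactant and product, this is an early transition state: on average the three forming and breaking bonds stand at 39% of their change in bond order at the transition state. The three bonds show a synchronicity of 0.46 at the transition state. Among the bonds that gain order, the computed structure shows C6-C8 with a bond order of 1.37 at the transition state and N5-N9 with a bond order of 2.95.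

N5 carries the formal positive charge of the drawn diazo group; what becomes of it? The calculation places 0.26 e on N5 at the reactant end of the path and 0.06 e on N5 at the transition state. In the motion across the saddle point, C8-N5 makes up 73% of the stretching of the three forming and breaking bonds in the imaginary mode, and C2-C8 makes up 22% of the stretching of the three forming and breaking bonds in the imaginary mode.

How high is the climb to this point? Unless something else is named, an energy here is an electronic energy at ωB97M-V/def2-TZVP on geometries from B3LYP-D3(BJ)/def2-SVP in the gas phase, and a barrier is counted from the minimum at the reactant end of the path. The calculation gives a barrier in electronic energy above the minimum at the reactant end of the path at ωB97M-V/def2-TZVP//B3LYP-D3(BJ)/def2-SVP in the gas phase that comes to 33.6 kcal/mol. The step ends with a -32.6 kcal/mol reaction energy in electronic energy between the minima at the two ends of the path at ωB97M-V/def2-TZVP//B3LYP-D3(BJ)/def2-SVP in the gas phase.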